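`C[C:7]([CH:8]=[CH2:4])=[CH2:5].c1csc([CH:6]=[O:3])c1`

A methyl group on C7 and a thiophene ring on C6 are the substituents other than hydrogen at the reacting atoms in `C[C:7]([CH:8]=[CH2:4])=[CH2:5].c1csc([CH:6]=[O:3])c1>>C[C:7]1=[CH:8][CH2:4][O:3][C@H:6](c2cccs2)[CH2:5]1`. The step drawn here, read from left to right, is a hetero-Diels-Alder reaction of a diene with a heterodienophile. The diene is isoprene, whose four-carbon chain runs C5, C7, C8, C4. The methyl group stands on the inner carbon C7, directly beside the terminal methylene carbon C5. The other inner carbon, C8, bears one hydrogen, and the far terminus, C4, is a second methylene carbon. The heterodienophile is the aldehyde of thiophene. Its carbonyl carbon C6 bears one hydrogen and is joined to the ring carbon next to sulfur, and its oxygen O3 carries no other group.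

The termini of the diene pair with the two atoms of the carbonyl group, C5 with C6 and C4 with O3. C5-C6 forms as a new carbon-carbon bond, and C4-O3 forms as a new carbon-oxygen bond. In the same step, C6-O3 drops to a single bond, and so do C5-C7 and C8-C4, while C7-C8 rises to a double bond.

The two new bonds close a six-membered ring of five carbons and one oxygen. O3 is now the ring oxygen, and C6 is a stereocentre bearing hydrogen and the thiophene ring, drawn as a single enantiomer. The methyl group on C7 stands on the one carbon-carbon double bond of the new ring. On geometries from B3LYP-D3(BJ)/def2-SVP throughout: electronic energies in the gas phase, with barriers from the separated molecules. The transition state computed for this step is the exo one; the endo one lies lower in energy. 22.8 kcal/mol at B3LYP-D3(BJ)/def2-SVP, 28.4 kcal/mol at ωB97M-V/def2-TZVP: this step's barrier moves by +5.6 kcal/mol between the two. Of its class 638 steps are computed alike: for them that move has a median of +5.2 kcal/mol, and eight of ten lie between +1.3 kcal/mol and +9.4 kcal/mol: this step lies inside that span. A next step of this class computed alike: its barrier at B3LYP-D3(BJ)/def2-SVP plus the class's median, give or take 4.2 kcal/mol, is what to expect at ωB97M-V/def2-TZVP: it held in eight of ten or more of these steps. On this step itself 22.8 kcal/mol with the median added gives 28.0 kcal/mol, 0.4 kcal/mol from the 28.4 kcal/mol at ωB97M-V/def2-TZVP: within that allowance.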